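We start where the forecaster started, with the drawing on the board: `C1CC[CH:5]=[N+:6]([O-:9])C1.C/[CH:2]=[CH:1]\C=O>>C[C@H:2]1[C@@H:5]2CCCC[N:6]2[O:9][C@H:1]1C=O`. The step drawn here, read from left to right, is a 1,3-dipolar cycloaddition of a nitrone to an alkene. Partner A is `[O-:9][N+:6]1=[CH:5]CCCC1`, which bears C5, N6 and O9, and partner B is `C/[CH:2]=[CH:1]\C=O`, which bears C1 and C2.

Let us read the drawing slowly before anyone reaches for a number. Partner A is a six-membered ring. In it C5 is double-bonded to N6, and N6, with its formal positive charge, bears O9, with its formal negative charge. Partner B is a short open chain: C2 carries a methyl group, C1 carries an aldehyde group, and a double bond joins the two. C5-C2 and O9-C1 must form. C5-N6 drops to a single bond, and C2-C1 drops to a single bond. The product holds a five-membered ring fused to a six-membered ring.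

Now let us walk through the forecaster's reasoning. The forecaster reasoned that the aldehyde group would polarize the double bond of partner B. It expected C2 to be the electrophilic end and C1 to be the end richer in electrons. The forecaster mistook C5 for the nucleophilic end of the dipole, thinking that the highest occupied orbital should have its larger coefficient there, but in a nitrone the oxygen has the larger coefficient and is the nucleophilic end. The forecaster expected C5 to pair with C2 and O9 to pair with C1. It expected C5-C2 to lead and to be the shorter of the two forming bonds at the transition state. The forecaster reasoned that the methyl group on C2 would slow the addition a little. The forecaster judged that the addition should be facile but should still have a barrier. The forecaster pictured moderately long forming bonds and a transition state at a central position on the path. The forecaster guessed a barrier and a length for each forming bond.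

So we turn to the calculation. The exo saddle point, with the aldehyde's carbonyl group s-cis to the reacting double bond beside it, carries a single imaginary frequency of 440i cm-1. Along the path the bonds change in one stage.

How high is the climb? Unless something else is named, an energy here is an electronic energy at ωB97M-V/def2-TZVP on geometries from B3LYP-D3(BJ)/def2-SVP in the gas phase and a barrier is counted from the complex of the two partners. Over the saddle point the calculation finds a barrier of 16.8 kcal/mol at ωB97M-V/def2-TZVP//B3LYP-D3(BJ)/def2-SVP in the gas phase, in electronic energy, above the complex of the two partners. The blind forecast of 15.0 kcal/mol for the barrier in electronic energy above the complex of the two partners at ωB97M-V/def2-TZVP//B3LYP-D3(BJ)/def2-SVP in the gas phase was 1.8 kcal/mol too low, which counts as a hit. Past the saddle point the path ends at the product, with a reaction energy of -24.1 kcal/mol at ωB97M-V/def2-TZVP//B3LYP-D3(BJ)/def2-SVP in the gas phase, in electronic energy, between the minima at the two ends of the path.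

Back to the saddle point, and to its geometry. The optimised structure has a C5-C2 distance of 2.01 Å at the transition state. The forecast of 2.15 Å for C5-C2 was 0.14 Å too long, which counts as a hit. On the oxygen side, the same structure shows an O9-C1 distance of 2.24 Å. The forecast of 2.35 Å for O9-C1 was 0.11 Å too long, which counts as a hit. For scale, we write beside them a C5-C2 distance of 1.55 Å at the product end of the path and an O9-C1 distance of 1.44 Å.

Distances are one ruler, and electrons give us another. Charges are IAO charges and bond orders are Wiberg bond orders in the IAO basis, at B3LYP-D3(BJ)/def2-SVP. The bond order of C5-C2 at the transition state, 0.50, is larger than that of O9-C1, 0.29. On the other side of the ledger stand a bond order of 1.26 for C5-N6 at the transition state and a bond order of 1.38 for C2-C1.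

What about the electrons passing between the partners? Looking at the orbitals, the gap from the HOMO of partner A to the LUMO of partner B at B3LYP-D3(BJ)/def2-SVP, 3.8 eV, is smaller than the gap from the HOMO of partner B to the LUMO of partner A at B3LYP-D3(BJ)/def2-SVP, 6.5 eV. Partner A has given up 0.09 e of charge at the transition state, and partner B has taken up 0.09 e of charge at the transition state. On the oxygen we can follow this atom by atom, with a charge of -0.52 e on O9 at the reactant end of the path and then a charge of -0.41 e on O9 at the transition state.

Where on the path does all this place the saddle point? C5-C2 stands at 51% of its change in bond order, and O9-C1 stands at 30% of its change in bond order. In the motion across the saddle point, of the stretching of the two forming bonds in the imaginary mode, C5-C2 makes up 86%. On average the two forming bonds stand at 41% of their change in bond order at the transition state, with a synchronicity of 0.74 at the transition state. The blind forecast that the transition state would be central holds: this is a central transition state.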